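Put yourself in the forecaster's seat. You have the two structures, the bonds that change, the level of theory, the medium and the question; you have no number from the calculation, neither an energy nor a distance. Here is the step as drawn: `N#CC[N:2]=[N+:6]=[N-:1].Fc1cccc([C:4]#[CH:9])c1>>N#CC[n:2]1[n:6][n:1][c:4](-c2cccc(F)c2)[cH:9]1`. The step drawn here, read from left to right, is a 1,3-dipolar cycloaddition of an azide to an alkyne. Partner A is `N#CC[N:2]=[N+:6]=[N-:1]`, which bears N1, N2 and N6, and partner B is `[CH:9]#[C:4]c1cccc(F)c1`, which bears C4 and C9.

What can you read off these drawings? The cyanomethyl group is attached to N2, the fluorinated ring is attached to C4, and C9 carries a hydrogen. N1 is the terminal nitrogen of the azide, and N6 stands between N1 and N2. Two bonds form, N2-C9 and N1-C4. The product holds a five-membered ring.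

So what would you guess from that alone? The forecaster reasoned that the cyanomethyl group would draw electron density out of the azide. It reasoned that the fluorinated ring would polarise the alkyne and make C9 the electron-rich end. The forecaster inferred that the bond from C9 to the azide should run ahead. It expected N2-C9 to be shorter than N1-C4 at the transition state.

And the look of the transition state? The forecaster argued that a strongly exothermic ring closure should push the transition state ahead of the midpoint in bond formation. It argued that the bending of the azide and the distortion of the alkyne should hold it back from an early position. The forecaster concluded that the transition state would be central. The forecaster judged that the cyano group would trim the barrier slightly compared with a plain alkyl azide.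

Now open the calculation, and take the geometry first. The optimised saddle point has N2-C9 measuring 2.17 Å at the transition state. The forecast of 2.17 Å for N2-C9 turned out exactly right, which counts as a hit. At the other pair of atoms, the structure shows N1-C4 measuring 2.25 Å. The forecast of 2.28 Å for N1-C4 turned out 0.03 Å too long, which counts as a hit.

Next comes the bonding. Charges are IAO charges and bond orders are Wiberg bond orders in the IAO basis, at B3LYP-D3(BJ)/def2-SVP. How far have the two new bonds come? The saddle point carries an N2-C9 bond order of 0.28 at the transition state and an N1-C4 bond order of 0.27. N2-C9 has made 22% of its change in bond order, and N1-C4 has made 20% of its change in bond order. On average the two forming bonds stand at 21% of their change in bond order. The blind forecast that the transition state would be central does not hold: the saddle point is early.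

How do the two new bonds stand against each other? N2-C9 and N1-C4 are about equally far along at the transition state, with a synchronicity of 0.95 at the transition state. Over the whole path, along the path N2-C9 and N1-C4 change together, and the path runs in one stage. What of N6-N1 and C9-C4, the bonds inside the partners? The saddle point has an N6-N1 bond order of 2.17 at the transition state and a C9-C4 bond order of 2.50. Follow the path on and you meet N2-C9 measuring 1.36 Å at the product end of the path and N1-C4 measuring 1.37 Å.

What does the transition state cost, and what does the step pay back? A word on the energies comes first: what follows is electronic energy at ωB97M-V/def2-TZVP on geometries from B3LYP-D3(BJ)/def2-SVP in the gas phase, with each barrier counted from the complex of the two partners, wherever nothing else is named. Begin with the partners themselves: the electronic distortion energy of partner A at B3LYP-D3(BJ)/def2-SVP in the gas phase, 17.3 kcal/mol, is larger than that of partner B, 9.1 kcal/mol. Against those costs stands an electronic interaction energy of -11.9 kcal/mol between the two distorted partners at the transition state at B3LYP-D3(BJ)/def2-SVP in the gas phase. The 17.3 kcal/mol of electronic energy to distort partner A, the 9.1 kcal/mol of electronic energy to distort partner B and the electronic interaction energy of -11.9 kcal/mol between them add up to the barrier of 14.5 kcal/mol in electronic energy above the separated molecules at B3LYP-D3(BJ)/def2-SVP in the gas phase. The complete step comes out with a reaction energy of -70.8 kcal/mol in electronic energy between the minima at the two ends of the path at ωB97M-V/def2-TZVP//B3LYP-D3(BJ)/def2-SVP in the gas phase. Now for the climb itself: the calculation gives a barrier of 23.5 kcal/mol in electronic energy above the complex of the two partners at ωB97M-V/def2-TZVP//B3LYP-D3(BJ)/def2-SVP in the gas phase. The blind forecast of 24.0 kcal/mol for the barrier in electronic energy above the complex of the two partners at ωB97M-V/def2-TZVP//B3LYP-D3(BJ)/def2-SVP in the gas phase turned out 0.5 kcal/mol too high, which counts as a hit.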